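`Fc1c(F)c(F)c([C:1]#[N+:7][N-:6][C:8]2=[C:9]([CH3:10])CCC2)c(F)c1F`

Start at C1, the carbon at one end of the dipole. It carries a benzene ring with five fluorine atoms and is joined by a triple bond to N7, which bears a formal positive charge. N7 is bonded to N6, which bears a formal negative charge. N6 is bonded to C8, and C8 is double-bonded to C9. The molecule holds a five-membered carbon ring. C8 and C9 are members of it, and C9 also carries the methyl carbon C10, with H10 among its three hydrogens. Thus H10 has to pass from C10 to C1, the carbon at the other end of the chain. The step as drawn is `Fc1c(F)c(F)c([C:1]#[N+:7][N-:6][C:8]2=[C:9]([CH3:10])CCC2)c(F)c1F>>Fc1c(F)c(F)c(/[CH:1]=[N:7]/[N:6]=[C:8]2/CCC[C:9]2=[CH2:10])c(F)c1F`.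

As drawn, from left to right, this step is a [1,6] shift of hydrogen from a methyl group, cis to the dipole on the far carbon of the vinyl group, to the nitrile carbon of an N-vinyl nitrile imine, giving an azine. This shift is one of two rival steps of this nitrile imine, and this calculation does not show it to beat the other, ring closure to a 4H-pyrazole.

Read off the two sides, H10-C1 forms and H10-C10 breaks. Read along the chain, C10-C9 rises to a double bond, C9-C8 drops to a single bond and C8-N6 rises to a double bond. N7-C1 goes from a triple bond to a double bond in the drawing. On the right-hand side C1 carries the former H10, C10 is a methylene end on C9, and the formal charges on N7 and N6 are gone. The drawing leaves two things open: the place of the transition state on the path, and its height.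

Energies are given in electronic energy at B3LYP-D3(BJ)/def2-SVP in the gas phase and a barrier is counted from the minimum at the reactant end of the path, unless something else is named. By bond order is meant the Wiberg bond order in the IAO basis. The atoms to watch from here on are H10, C10 and C1. 6% into the stretch of the path in which the bonds change, the electronic energy at B3LYP-D3(BJ)/def2-SVP in the gas phase stands at 12.1 kcal/mol above the minimum at the reactant end of the path; H10-C1 is 1.96 Å long (bond order 0.06), H10-C10 is 1.11 Å long (0.89).

Where does the transition state lie? 50% of the stretch of the path in which the bonds change lies before the transition state. The two forming and breaking bonds have made 49% of their change in bond order at the transition state, on average: by that measure (under 40% early, over 60% late) it is central; where it lies on the way, in per cent of the stretch, is another measure. Along the path the bonds change in one stage.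

How high does that transition state stand? The climb comes out as a barrier of 23.3 kcal/mol above the minimum at the reactant end of the path, in electronic energy at B3LYP-D3(BJ)/def2-SVP in the gas phase. Beside it stands a barrier of 22.3 kcal/mol above the minimum at the reactant end of the path, in electronic energy at ωB97M-V/def2-TZVP//B3LYP-D3(BJ)/def2-SVP in the gas phase.

What lengths do H10-C1 and H10-C10 have at that transition state? 50% into the stretch of the path in which the bonds change, the electronic energy at B3LYP-D3(BJ)/def2-SVP in the gas phase stands at 23.3 kcal/mol above the minimum at the reactant end of the path; H10-C1 is 1.37 Å long (bond order 0.44), H10-C10 is 1.36 Å long (0.48).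

Stay with H10-C1 and H10-C10. 100% into that stretch the energy stands at 8.6 kcal/mol; H10-C1 is 1.10 Å long (bond order 0.86), H10-C10 is 2.02 Å long (0.04). The path goes on beyond the point at 100% of that stretch: the energy there is still 31.7 kcal/mol above the minimum at the product end of the path. The whole step has a reaction energy that comes to -23.1 kcal/mol between the minima at the two ends of the path, in electronic energy at B3LYP-D3(BJ)/def2-SVP in the gas phase. This step's reaction energy is better taken from ωB97M-V/def2-TZVP, which on the same geometries gives -31.8 kcal/mol.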